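From `CC[N+:5](=[CH2:6])[O-:4].C/[CH:8]=[N:3]/C>>CC[N:5]1[CH2:6][C@@H:8](C)[N:3](C)[O:4]1`, the bonds to make are C6-C8 and O4-N3, and the double bonds to open to single bonds are C6-N5 and C8-N3. As drawn, from left to right, this step is a 1,3-dipolar cycloaddition of a nitrone to an imine. This way round is one of two ways in which these two partners could add; calculation alone does not settle which way such partners take in an experiment. The nitrone `[CH2:6]=[N+:5]([O-:4])CC` carries a methylene end at C6, double-bonded to N5. N5 bears the ethyl group and the formal positive charge, and O4, single-bonded to N5, bears the formal negative charge. The imine `C/[CH:8]=[N:3]/C` has C8 double-bonded to N3; C8 bears a methyl group and one hydrogen, and N3 bears a methyl group. The product `CC[N:5]1[CH2:6][C@@H:8](C)[N:3](C)[O:4]1` is a saturated five-membered ring of N5, C6, C8, N3 and O4 with no formal charges, and C8 is now a stereocentre. Counted from the separated molecules: electronic energies, gas phase, geometries from B3LYP-D3(BJ)/def2-SVP throughout. Between B3LYP-D3(BJ)/def2-SVP and ωB97M-V/def2-TZVP this step's barrier moves by +6.7 kcal/mol: from 17.3 kcal/mol to 24.0 kcal/mol. Eight of ten of the 65 steps of its class computed alike show a move between +2.1 kcal/mol and +4.5 kcal/mol, with a median of +3.3 kcal/mol: this step lies over the upper end of that span. The barrier at ωB97M-V/def2-TZVP of a next step computed alike is estimated by its barrier at B3LYP-D3(BJ)/def2-SVP with the class's median added, give or take 1.2 kcal/mol: in the class itself that held for eight of ten or more of the steps. The bare distance between this step's two barriers is 6.7 kcal/mol; after the median is added the sum, 20.6 kcal/mol, stands 3.4 kcal/mol away, outside the allowance. This step is not among the 65 steps counted.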